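What can be read off before anything is computed? Start with the azide, `Clc1ccccc1[N:1]=[N+:8]=[N-:7]`. Its chain of three nitrogens runs N1, N8, N7. N1 carries a chlorophenyl ring, and the chlorine sits on the ring carbon next to the one bonded to N1. N7 is the terminal nitrogen and carries no group at all. The partner is `COC(=O)[CH:6]=[CH2:4]`. Its double bond joins C6, which bears the ester group, to C4, a methylene end with nothing on it but hydrogens.

Each partner thus has two unlike ends, and a sceptic must ask how many ways they can meet. There are two. On the path named substituted carbon at terminal nitrogen, `Clc1ccccc1[N:1]=[N+:8]=[N-:7].COC(=O)[CH:6]=[CH2:4]>>COC(=O)[C@@H:6]1[N:7]=[N:8][N:1](c2ccccc2Cl)[CH2:4]1`, N1-C4 and N7-C6 form, which puts the ester-bearing carbon beside N7. On the path named substituted carbon at substituted nitrogen, `Clc1ccccc1[N:1]=[N+:8]=[N-:7].COC(=O)[CH:6]=[CH2:4]>>COC(=O)[C@H:6]1[N:1](c2ccccc2Cl)[N:8]=[N:7][CH2:4]1`, N1-C6 and N7-C4 form, which puts that carbon beside the aryl-bearing N1. In both drawn products, `COC(=O)[C@H:6]1[CH2:4][N:1](c2ccccc2Cl)[N:8]=[N:7]1` and `COC(=O)[C@@H:6]1[CH2:4][N:7]=[N:8][N:1]1c1ccccc1Cl`, a ring of five atoms closes, C4-C6 drops to a single bond and N1-N8 drops to a single bond.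

What would one expect from the structures alone? The forecaster reasoned that the filled orbital of the azide would pair with the empty orbital of the alkene. The ester group was thought to withdraw density from C6 and leave C4 the site most open to attack. It mistakenly reasoned that the filled orbital should be largest on N7, when in an azide it is largest on the substituted nitrogen, N1. The forecaster thought that the charge at N7 would also draw it toward C4, probably wrongly, as that charge is a formal one and N1 is likely the more negative end. From this mistaken picture of the azide, the forecaster argued that the reverse pairing would mismatch both charge and orbitals. The forecaster expected that the substituted carbon at substituted nitrogen path would have the lower barrier.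

Unless the sentence names something else, read every energy as electronic energy at ωB97M-V/def2-TZVP on geometries from B3LYP-D3(BJ)/def2-SVP in the gas phase and every barrier as measured from the separated molecules. On the barriers of the two paths, the blind forecast that the substituted carbon at substituted nitrogen path would have the lower barrier does not hold: the barrier in electronic energy above the separated molecules at ωB97M-V/def2-TZVP//B3LYP-D3(BJ)/def2-SVP in the gas phase on the substituted carbon at terminal nitrogen path, 14.2 kcal/mol, and that on the substituted carbon at substituted nitrogen path, 14.3 kcal/mol, are about the same.

A barrier is one number, and it hides where the atoms stand. Are the two forming bonds equally long at the transition state? N7-C6 at the transition state of the substituted carbon at terminal nitrogen path, 2.20 Å, is longer than N1-C4, 2.04 Å. And on the rival path? N7-C4 at the transition state of the substituted carbon at substituted nitrogen path, 1.98 Å, is shorter than N1-C6, 2.18 Å.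

With both geometries in hand, can the barriers separate the two paths at all? The barrier in electronic energy above the separated molecules at ωB97M-V/def2-TZVP//B3LYP-D3(BJ)/def2-SVP in the gas phase of the substituted carbon at substituted nitrogen path and that of the substituted carbon at terminal nitrogen path lie 0.1 kcal/mol apart, which counts as about the same. The substituted carbon at terminal nitrogen path and the substituted carbon at substituted nitrogen path lie too close to name a winner.

What remains is to compare how each transition state is built, and distances alone leave that open. A measure of the bonds themselves is needed. Bond orders are Wiberg bond orders in the IAO basis, at B3LYP-D3(BJ)/def2-SVP. How far have the forming bonds come? The mean share of their change in bond order that the two forming bonds have made at the transition state of the substituted carbon at terminal nitrogen path, 38%, and that at the transition state of the substituted carbon at substituted nitrogen path, 39%, are about the same. How evenly do they share that change? The synchronicity at the transition state of the substituted carbon at terminal nitrogen path, 0.92, is larger than that at the transition state of the substituted carbon at substituted nitrogen path, 0.81. And where along the path does each saddle point sit? The transition state is early in both paths.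

What of the far ends of the paths, the two drawn products? The reaction energy in electronic energy between the separate, relaxed molecules of the two sides at ωB97M-V/def2-TZVP//B3LYP-D3(BJ)/def2-SVP in the gas phase on the substituted carbon at terminal nitrogen path, -29.6 kcal/mol, and that on the substituted carbon at substituted nitrogen path, -30.4 kcal/mol, are about the same.

A sceptic's last question is how far the gap between the barriers hangs on the method. The barrier in electronic energy above the separated molecules at B3LYP-D3(BJ)/def2-SVP in the gas phase on the substituted carbon at substituted nitrogen path, 8.3 kcal/mol, is lower than that on the substituted carbon at terminal nitrogen path, 9.8 kcal/mol.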